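As drawn, the reaction is `CO[C:2]([O:6][CH2:4][C:3](c1ccccc1Cl)=[CH2:7])=[S:1]>>CO[C:2](=[O:6])[S:1][CH2:7][C:3](c1ccccc1Cl)=[CH2:4]`, with `[CH2:7]=[C:3]([CH2:4][O:6][C:2](=[S:1])OC)c1ccccc1Cl` on the left and `[CH2:4]=[C:3]([CH2:7][S:1][C:2](=[O:6])OC)c1ccccc1Cl` on the right. As drawn, from left to right, this step is a [3,3] rearrangement of an O-allylic thiono compound to the S-allylic thiolo compound, drawn as one step. The left-hand molecule is a carbonate with sulfur in place of the carbonyl oxygen: S1 is double-bonded to C2, and O6, single-bonded to C2, links that carbon to the methylene carbon C4. A methoxy group also sits on C2. C4 is attached to C3, which carries an ortho-chlorophenyl group and is double-bonded to the terminal methylene carbon C7. The right-hand molecule is a carbonate with sulfur in place of one of the single-bonded oxygens: O6 is now the carbonyl oxygen on C2, and S1 links C2 to the methylene carbon C7. C4 is now the terminal methylene carbon, double-bonded to C3, the carbon that bears the aryl group. The new bond on the product side is S1-C7, between the sulfur and the former alkene terminus. The bond that is gone is O6-C4, between the oxygen and the former allylic methylene carbon. On the carbonate side, C2-O6 rises to a double bond and S1-C2 drops to a single bond. In the three-carbon chain, C4-C3 rises to a double bond and C3-C7 drops to a single bond. The reacting atoms form a ring of six atoms at the transition state, with a chair shape. Throughout this class one molecule becomes another; the geometries, the harmonic frequencies and the energies all come from one level, B3LYP-D3(BJ)/def2-SVP in the gas phase; a reaction energy here is the product side's energy less the reactant side's, taken between the reactant and the product, each at its lowest located minimum; 298.15 K, every species an ideal gas at 1 atm. The electronic reaction energy of this step, -18.2 kcal/mol, becomes -19.5 kcal/mol in free energy: the correction amounts to -1.3 kcal/mol. The number of molecules stays the same, so translation and nearly all rotation carry over: the entropy term alone comes to -0.6 kcal/mol; beside the entropy term stands -0.7 kcal/mol of zero-point energy and thermal enthalpy. Whatever the class, over 14,077 computed steps in which one molecule becomes another, the largest with 26 non-hydrogen atoms, the middle one of the corrections is 0.0 kcal/mol; four in five stay between -1.7 kcal/mol and +2.8 kcal/mol; so a step of no known class is estimated by its electronic reaction energy unchanged, with 2.8 kcal/mol as the margin. Within the class, over 344 counted steps, the correction has its median at -1.0 kcal/mol; -1.8 kcal/mol to -0.2 kcal/mol holds four of five; this step lies inside that range. For a further step of the class: take 1.0 kcal/mol off its electronic reaction energy to obtain the one in free energy; margin 0.8 kcal/mol (how far that range reaches from its median); both margins are on the correction between the two kinds of energy, neither on the level's own error. On this step the coarser rule adds nothing: -18.2 kcal/mol against -19.5 kcal/mol computed, 1.3 kcal/mol apart, inside the coarser rule's margin of 2.8 kcal/mol. With the class known, -18.2 kcal/mol less 1.0 kcal/mol comes to -19.2 kcal/mol, which leaves 0.3 kcal/mol to the computed -19.5 kcal/mol, inside the class's margin of 0.8 kcal/mol; here the class's rule comes nearer.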